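`CC(=O)OC[C:7](=[C:2]=[O:8])[C:4](C)=[O:6].C[C:5]#[CH:10]`

What does swapping the methyl group on C5 of the alkyne for a methoxy group do to this ring closure?

Begin with the groups as drawn. The first partner is `CC(=O)OC[C:7](=[C:2]=[O:8])[C:4](C)=[O:6]`: C7 carries a side chain ending in an ester group, C2 is the ketene carbon bearing O8, and C4 holds a methyl group and the carbonyl oxygen O6. The second partner is an alkyne whose C10 bears a hydrogen and whose C5 bears the varied group, here `C[C:5]#[CH:10]` and there `CO[C:5]#[CH:10]`. The methyl member is drawn as `CC(=O)OC[C:7](=[C:2]=[O:8])[C:4](C)=[O:6].C[C:5]#[CH:10]>>CC(=O)OC[c:7]1[c:2](=[O:8])[cH:10][c:5](C)[o:6][c:4]1C`, and the methoxy member as `CC(=O)OC[C:7](=[C:2]=[O:8])[C:4](C)=[O:6].CO[C:5]#[CH:10]>>CO[c:5]1[o:6][c:4](C)[c:7](COC(C)=O)[c:2](=[O:8])[cH:10]1`. Two bonds form, O6-C5 and C2-C10, and the varied group sits directly on C5, an atom that gains one of them.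

The forecaster reasoned that the ketene side would be strongly electron-poor and that the alkyne would have to act as the electron-rich partner. It reasoned that a methoxy group would push oxygen lone-pair density onto C10 and would stabilise positive character at C5. The forecaster thought that a methyl group would polarise the alkyne the same way but only weakly. The forecaster expected the methoxy member to have the lower barrier, and it guessed a figure for the gap.

The level is ωB97M-V/def2-TZVP//B3LYP-D3(BJ)/def2-SVP in the gas phase and the energies are given in electronic energy, unless something else is named; a barrier is counted from the separated molecules. On the direction of the effect, the blind forecast that the methoxy member would have the lower barrier holds: the barrier in electronic energy above the separated molecules at ωB97M-V/def2-TZVP//B3LYP-D3(BJ)/def2-SVP in the gas phase for the methoxy member, 12.2 kcal/mol, is lower than that for the methyl member, 25.3 kcal/mol. As for the size of the gap, the blind forecast of 7.0 kcal/mol for the gap by which the methoxy member would lie below the other, both barriers taken in electronic energy above the separated molecules at ωB97M-V/def2-TZVP//B3LYP-D3(BJ)/def2-SVP in the gas phase, came out 6.1 kcal/mol too small. Set side by side, the barrier in electronic energy above the separated molecules at ωB97M-V/def2-TZVP//B3LYP-D3(BJ)/def2-SVP in the gas phase of the methoxy member lies 13.1 kcal/mol below that of the methyl member.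

Now look inside the two transition states. The bond orders are of Wiberg's kind, in the IAO basis, at B3LYP-D3(BJ)/def2-SVP. Take O6-C5, the new bond at the carbon that carries the varied group: the share of its change in bond order that O6-C5 has made at the transition state of the methoxy member, 3%, is smaller than that at the transition state of the methyl member, 10%. At the other alkyne carbon, the share of its change in bond order that C2-C10 has made at the transition state of the methyl member, 39%, is larger than that at the transition state of the methoxy member, 33%. Within the methyl member's pair of bonds, at the transition state of the methyl member, C2-C10 is further along than O6-C5. The other member's pair reads in the same terms: C2-C10 is further along than O6-C5 at the transition state of the methoxy member. Taking each pair as one, the mean share of their change in bond order that the two forming bonds have made at the transition state of the methoxy member, 18%, is smaller than that at the transition state of the methyl member, 24%. On the position along the path, the transition state is early in both members.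

How evenly do the two bonds change? The synchronicity at the transition state of the methyl member, 0.41, is larger than that at the transition state of the methoxy member, 0.17.

And where does the step end? The reaction energy in electronic energy between the separate, relaxed molecules of the two sides at ωB97M-V/def2-TZVP//B3LYP-D3(BJ)/def2-SVP in the gas phase for the methyl member, -58.0 kcal/mol, is higher than that for the methoxy member, -69.5 kcal/mol.

One further pair of barriers belongs beside the first, from the functional used for the geometries: the barrier in electronic energy above the separated molecules at B3LYP-D3(BJ)/def2-SVP in the gas phase for the methoxy member, 5.3 kcal/mol, is lower than that for the methyl member, 18.6 kcal/mol.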